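The forecaster thought of a reluctant pairing on first seeing `FC(F)(F)[C:3]([CH:9]=[CH2:4])=[CH2:6].Fc1ccc(C[CH:1]=[O:5])cc1>>Fc1ccc(C[C@@H:1]2[CH2:4][CH:9]=[C:3](C(F)(F)F)[CH2:6][O:5]2)cc1`. The step drawn here, read from left to right, is a hetero-Diels-Alder reaction of a diene with a heterodienophile. Partner A is `[CH2:4]=[CH:9][C:3](=[CH2:6])C(F)(F)F`, which bears C3, C4, C6 and C9, and partner B is `[O:5]=[CH:1]Cc1ccc(F)cc1`, which bears C1 and O5.

Read the drawing with me before anything else. In partner A the trifluoromethyl group stands on C3. C3 is double-bonded to the methylene end C6 and single-bonded to C9, and C9 is double-bonded to the methylene end C4. In partner B, C1 is the aldehyde carbon, double-bonded to O5, and it carries a benzyl arm with a fluorine on its ring. Which bonds must form? C4-C1 forms and C6-O5 forms, and the product ring counts six atoms: C1, C4, C9, C3, C6 and O5. What else has to change in the drawing? C9-C3 rises to a double bond. C4-C9 drops to a single bond, C3-C6 drops to a single bond, and C1-O5 drops to a single bond. The path you are looking at is the endo one.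

Now put yourself beside the forecaster. What would the trifluoromethyl group do? The forecaster reasoned that it would pull electron density out of the diene and leave a poor donor toward the carbonyl. And the aldehyde? It was thought to be a modest acceptor because no acid or second withdrawing group would activate it. The forecaster concluded that a weak carbonyl partner without a catalyst would pay for all this in the barrier. What about the two new bonds? The forecaster pictured C4 as the nucleophilic end that would attack the electrophilic carbon C1. It reasoned that C4-C1 would be the shorter forming bond at the transition state. It reasoned that C6-O5 would stay distinctly longer because C6 sat next to the carbon bearing the trifluoromethyl group. The forecaster expected a transition state in the middle of the path with both bonds still long.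

What does the calculation make of this? Along the path the bonds change in one stage. Go to the saddle point and take the carbon-carbon bond. The optimised structure has C4-C1 at 2.07 Å at the transition state. The forecast of 2.05 Å for C4-C1 proved 0.02 Å too short, which counts as a hit. Over on the oxygen side you find C6-O5 at 1.96 Å. The forecast of 2.35 Å for C6-O5 proved 0.39 Å too long. Where do these two bonds end up? The finished ring has C4-C1 at 1.53 Å at the product end of the path and C6-O5 at 1.41 Å.

How far along are the bonds at the saddle point? You need one definition for that: by bond order is meant the Wiberg bond order in the IAO basis, by charge the IAO charge, at B3LYP-D3(BJ)/def2-SVP. The bond order of C4-C1 at the transition state, 0.45, and that of C6-O5, 0.41, are about the same. Now look around the ring at the bonds that were there from the outset. The chain of partner A carries a C9-C3 bond order of 1.38 at the transition state, a C4-C9 bond order of 1.43 and a C3-C6 bond order of 1.41. On partner B the carbonyl stands at a C1-O5 bond order of 1.42. The two forming bonds have made 43% of their change in bond order on average, and the blind forecast that the transition state would be central holds: the transition state is central.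

Where has the charge gone? Partner A has given up 0.14 e of charge at the transition state, and partner B has taken up 0.14 e of charge at the transition state. And the frontier orbitals? The gap from the HOMO of partner B to the LUMO of partner A at B3LYP-D3(BJ)/def2-SVP, 5.2 eV, is smaller than the gap from the HOMO of partner A to the LUMO of partner B at B3LYP-D3(BJ)/def2-SVP, 6.0 eV.

Time to talk about energy, and one convention comes with it: here the level is ωB97M-V/def2-TZVP//B3LYP-D3(BJ)/def2-SVP in the gas phase, energies are told in electronic energy and a barrier is measured from the separated molecules, save where something else is named. Start with the distortion of the two partners. The electronic distortion energy of partner B at B3LYP-D3(BJ)/def2-SVP in the gas phase, 14.3 kcal/mol, is smaller than that of partner A, 26.2 kcal/mol. On the other side of the ledger stands an electronic interaction energy of -25.2 kcal/mol between the two distorted partners at the transition state at B3LYP-D3(BJ)/def2-SVP in the gas phase. What does the whole step deliver? Across it the calculation has a -31.0 kcal/mol reaction energy at ωB97M-V/def2-TZVP//B3LYP-D3(BJ)/def2-SVP in the gas phase, in electronic energy, between the separate, relaxed molecules of the two sides.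

So how high is the climb? One answer is a 15.2 kcal/mol barrier at B3LYP-D3(BJ)/def2-SVP in the gas phase, in electronic energy, above the separated molecules. A second answer is a 21.7 kcal/mol barrier at ωB97M-V/def2-TZVP//B3LYP-D3(BJ)/def2-SVP in the gas phase, in electronic energy, above the separated molecules. The blind forecast of 28.0 kcal/mol for the barrier in electronic energy above the separated molecules at ωB97M-V/def2-TZVP//B3LYP-D3(BJ)/def2-SVP in the gas phase proved 6.3 kcal/mol too high.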